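`[CH:1]#[N+:3][S-:8].c1ccc([C:5]2=[CH:7]CCC2)nc1>>c1ccc([C@:5]23CCC[C@H:7]2[S:8][N:3]=[CH:1]3)nc1`

`[CH:1]#[N+:3][S-:8].CC(C)[C:5]1=[CH:7]CCC1>>CC(C)[C@@:5]12CCC[C@@H:7]1[S:8][N:3]=[CH:1]2`

One class holds both reactions shown: taken from left to right as drawn, either one is a 1,3-dipolar cycloaddition of a nitrile sulfide to an alkene.

What stays the same in both reactions is the nitrile sulfide on the left-hand side: a hydrogen on C1, a triple bond from C1 to N3, and S8 on N3, with a formal positive charge on N3 and a formal negative charge on S8. Its partner on the left, in the 2-pyridyl member and in the isopropyl member alike, is a five-membered carbon ring with one double bond. That double bond joins C5 to C7, and C7 carries a hydrogen. On the right-hand side of each reaction stands a single molecule without formal charges, made of two five-membered rings that share one bond. The new bonds are C1-C5 and S8-C7. C5-C7 drops to a single bond and is the bond the two rings share. C1-N3 drops to a double bond. The one group that is changed sits on C5, on both sides of the arrow, and so directly on an atom whose bonds change. The 2-pyridyl member has a pyridine ring there, joined through the ring carbon next to the ring nitrogen. The isopropyl member has a carbon bearing two methyl groups there.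

The four reaction energies are electronic energies, computed for the gas phase; right-hand side less left-hand side, taken between the separate, relaxed molecules of the two sides: that is either member's reaction energy; which member has the lower, that is the more negative, reaction energy is said only for differences above 1.0 kcal/mol; structures are not part of the comparison: reactants and products are those optimised at B3LYP-D3(BJ)/def2-SVP for both levels.

For the reaction energy at B3LYP-D3(BJ)/def2-SVP the calculation returns -44.9 kcal/mol for the 2-pyridyl member and -47.4 kcal/mol for the isopropyl member: a difference of 2.5 kcal/mol, and the isopropyl member lies lower.

At ωB97M-V/def2-TZVP the 2-pyridyl member shows a reaction energy of -52.8 kcal/mol, the isopropyl member one of -54.5 kcal/mol, so that the isopropyl member lies 1.7 kcal/mol lower.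

On paper, the isopropyl member's reaction forwards and the 2-pyridyl member's backwards add up to an exchange, whose energy is the isopropyl member's reaction energy less the 2-pyridyl member's.

The shifts from B3LYP-D3(BJ)/def2-SVP to ωB97M-V/def2-TZVP are -7.9 kcal/mol (the 2-pyridyl member) and -7.1 kcal/mol (the isopropyl member); with its sign, the difference is -2.5 kcal/mol before and -1.7 kcal/mol after the change, 0.8 kcal/mol apart.

In this class, where 1,131 pairs of 621 reactions are counted, signs aside, the median is 7.4 kcal/mol for a reaction energy's shift and 0.5 kcal/mol for a difference's change, and 1.1 kcal/mol bounds the change in eight pairs out of ten; a lower member can be named at B3LYP-D3(BJ)/def2-SVP in 879 pairs: at ωB97M-V/def2-TZVP the same member is lower in 798, the other in none, and the call is too close in 81; that count includes this pair.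

Given a further pair from this class, the difference at ωB97M-V/def2-TZVP can be put equal to the one at B3LYP-D3(BJ)/def2-SVP, a rule that is off by 1.1 kcal/mol or less eight times out of ten; in 798 of the 879 ranked pairs the lower member stays the same; single reaction energies are shifted at least twice as much, 7.4 kcal/mol against 0.5 kcal/mol in the median; the 1.1 kcal/mol reflects how the differences scatter, not how accurate either level is.

Carried over unchanged, this pair's difference would be off by 0.8 kcal/mol, within the 1.1 kcal/mol allowed; at B3LYP-D3(BJ)/def2-SVP as at ωB97M-V/def2-TZVP, the lower reaction energy belongs to the isopropyl member.

How often such an estimate holds was counted on some computed cases of the class; for further cases it may hold less often.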